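Start with what sits on and next to the reacting atoms in `COC(=O)C[C:6]#[N+:9][S-:4].N#CC[CH:1]=[CH2:7]>>COC(=O)C[C:6]1=[N:9][S:4][CH2:7][C@@H:1]1CC#N`. On the left, C6 carries a methylene group that leads on to a methyl ester, and C6 is joined through N9 to the sulfur S4. The alkene has a cyanomethyl group on C1, and C7 is a bare terminal methylene end. C6-C1 and S4-C7 are the two bonds that form. C1-C7 drops to a single bond. The bond C6-N9 stands triple on the left and double on the right. The drawn product holds a five-membered ring.

As drawn, from left to right, this step is a 1,3-dipolar cycloaddition of a nitrile sulfide to an alkene.

The forecaster reasoned that the groups around the reacting atoms were mostly spectators. It reasoned that the ester on its saturated methylene would not change the electronic character of the dipole much. The forecaster thought the alkene would behave like a plain monosubstituted olefin because the cyano group sat one carbon away from it. The forecaster expected the barrier to be set by a high-energy, weakly bound dipole meeting that unactivated alkene. It reasoned that a softer, more polarizable sulfur dipole should ease the climb. The forecaster expected a strongly exothermic step because the dipole started out so unstable. It also reasoned that two strong sigma bonds would replace the alkene pi bond and a weak nitrogen-sulfur pi system, but it was mistaken about the latter, as the pi bond that the drawn dipole gives up is a carbon-nitrogen one.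

What follows is electronic energy at ωB97M-V/def2-TZVP on geometries from B3LYP-D3(BJ)/def2-SVP in the gas phase wherever nothing else is named, with each barrier counted from the separated molecules.

For the climb to the saddle point, the calculation finds a 7.4 kcal/mol barrier in electronic energy above the separated molecules at ωB97M-V/def2-TZVP//B3LYP-D3(BJ)/def2-SVP in the gas phase. On the height of this climb, the blind forecast of 12.0 kcal/mol for the barrier in electronic energy above the separated molecules at ωB97M-V/def2-TZVP//B3LYP-D3(BJ)/def2-SVP in the gas phase was 4.6 kcal/mol too high.

Zero-point energy is the vibrational energy that a molecule keeps even at absolute zero. Once that term is included, the step shows an 8.8 kcal/mol barrier in electronic energy with zero-point energy above the separated molecules at ωB97M-V/def2-TZVP//B3LYP-D3(BJ)/def2-SVP in the gas phase. Moving on to enthalpy, the step has an 8.1 kcal/mol barrier in enthalpy above the separated molecules at ωB97M-V/def2-TZVP//B3LYP-D3(BJ)/def2-SVP in the gas phase.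

Next in line is free energy, where the calculation arrives at a 23.1 kcal/mol barrier in free energy (harmonic, 1 atm) above the separated molecules at ωB97M-V/def2-TZVP//B3LYP-D3(BJ)/def2-SVP in the gas phase. Going from electronic energy to free energy (harmonic, 1 atm) at B3LYP-D3(BJ)/def2-SVP in the gas phase raises the barrier, counted from the separated molecules, by 15.7 kcal/mol. Treating the low modes after Grimme brings a 23.3 kcal/mol barrier in free energy (low modes after Grimme, 1 atm) above the separated molecules at ωB97M-V/def2-TZVP//B3LYP-D3(BJ)/def2-SVP in the gas phase. A change of standard state brings a 21.3 kcal/mol barrier in free energy (harmonic, 1 M) above the separated molecules at ωB97M-V/def2-TZVP//B3LYP-D3(BJ)/def2-SVP in the gas phase. With both changes in place, the step shows a 21.4 kcal/mol barrier in free energy (low modes after Grimme, 1 M) above the separated molecules at ωB97M-V/def2-TZVP//B3LYP-D3(BJ)/def2-SVP in the gas phase.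

Where the step leads comes last. The path has a reaction energy of -46.3 kcal/mol in electronic energy between the minima at the two ends of the path at ωB97M-V/def2-TZVP//B3LYP-D3(BJ)/def2-SVP in the gas phase. It also has a reaction energy of -37.5 kcal/mol in electronic energy between the minima at the two ends of the path at B3LYP-D3(BJ)/def2-SVP in the gas phase. The two sides show a reaction energy of -55.2 kcal/mol in electronic energy between the separate, relaxed molecules of the two sides at ωB97M-V/def2-TZVP//B3LYP-D3(BJ)/def2-SVP in the gas phase. The blind forecast of -50.0 kcal/mol for the reaction energy in electronic energy between the separate, relaxed molecules of the two sides at ωB97M-V/def2-TZVP//B3LYP-D3(BJ)/def2-SVP in the gas phase was 5.2 kcal/mol too high.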